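Note to self: one saddle point, several barriers, so keep track of what each number is. The drawing first: `[CH:1]#[CH:6].C[B:8](C)[Cl:2]>>C[B:8](C)/[CH:1]=[CH:6]\[Cl:2]`. On the left, C1 and C6 are the two ends of a triple bond, and each carries one hydrogen and no other group. B8 carries two methyl groups and Cl2, and it has no further substituent. On the right, boron sits on C1 and chlorine sits on C6, drawn on the same side of a carbon-carbon double bond, with a hydrogen still on each carbon. So C1-B8 forms, C6-Cl2 forms and B8-Cl2 breaks.

The step drawn here, read from left to right, is a haloboration of an alkyne, boron and the halogen adding to one side over four centres.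

Two questions to keep apart. How high is the climb to the saddle point? And how far does that number move when the kind of energy or the method changes, with the structures left alone?

The level is ωB97M-V/def2-TZVP//B3LYP-D3(BJ)/def2-SVP in the gas phase and the energies are given in electronic energy, unless something else is named; a barrier is counted from the separated molecules. The calculation finds a barrier in electronic energy above the separated molecules at ωB97M-V/def2-TZVP//B3LYP-D3(BJ)/def2-SVP in the gas phase that comes to 19.8 kcal/mol.

Now through the kinds of energy, one at a time. Zero-point energy comes in with a barrier in electronic energy with zero-point energy above the separated molecules at ωB97M-V/def2-TZVP//B3LYP-D3(BJ)/def2-SVP in the gas phase that comes to 21.1 kcal/mol. As a shift, going from electronic energy to electronic energy with zero-point energy at B3LYP-D3(BJ)/def2-SVP in the gas phase raises the barrier, counted from the separated molecules, by 1.3 kcal/mol. Enthalpy is the next stop, with a barrier in enthalpy above the separated molecules at ωB97M-V/def2-TZVP//B3LYP-D3(BJ)/def2-SVP in the gas phase that comes to 19.9 kcal/mol. Seen as a shift again, going from electronic energy to enthalpy at B3LYP-D3(BJ)/def2-SVP in the gas phase moves the barrier, counted from the separated molecules, by 0.1 kcal/mol, which counts as about the same. Free energy brings a barrier in free energy (harmonic, 1 atm) above the separated molecules at ωB97M-V/def2-TZVP//B3LYP-D3(BJ)/def2-SVP in the gas phase that comes to 31.7 kcal/mol. For the same change of kind, going from electronic energy to free energy (harmonic, 1 atm) at B3LYP-D3(BJ)/def2-SVP in the gas phase raises the barrier, counted from the separated molecules, by 11.9 kcal/mol.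

The treatment of low modes after Grimme gives each vibration an entropy between that of a harmonic oscillator and that of a free rotor, closer to the rotor the softer the vibration, while zero-point energy and enthalpy stay harmonic. With that treatment the saddle point has a barrier in free energy (low modes after Grimme, 1 atm) above the separated molecules at ωB97M-V/def2-TZVP//B3LYP-D3(BJ)/def2-SVP in the gas phase that comes to 31.4 kcal/mol. The matching shift: going from electronic energy to free energy (low modes after Grimme, 1 atm) at B3LYP-D3(BJ)/def2-SVP in the gas phase raises the barrier, counted from the separated molecules, by 11.6 kcal/mol.

The standard state is the last switch. The harmonic treatment then has a barrier in free energy (harmonic, 1 M) above the separated molecules at ωB97M-V/def2-TZVP//B3LYP-D3(BJ)/def2-SVP in the gas phase that comes to 29.8 kcal/mol, and its shift is worth writing down too: going from electronic energy to free energy (harmonic, 1 M) at B3LYP-D3(BJ)/def2-SVP in the gas phase raises the barrier, counted from the separated molecules, by 10.0 kcal/mol. With the low modes treated as above, the calculation arrives at a barrier in free energy (low modes after Grimme, 1 M) above the separated molecules at ωB97M-V/def2-TZVP//B3LYP-D3(BJ)/def2-SVP in the gas phase that comes to 29.5 kcal/mol. Likewise, going from electronic energy to free energy (low modes after Grimme, 1 M) at B3LYP-D3(BJ)/def2-SVP in the gas phase raises the barrier, counted from the separated molecules, by 9.7 kcal/mol.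

Same geometries, other methods: what happens to the number? Keeping the structures of the saddle point and of the minima on both sides as B3LYP-D3(BJ)/def2-SVP gave them, the barrier in electronic energy above the separated molecules in the gas phase is 16.7 kcal/mol at B3LYP-D3(BJ)/def2-SVP, 19.6 kcal/mol at B3LYP-D3(BJ)/def2-TZVP, 21.1 kcal/mol at M06-2X/6-311+G(d,p), 18.8 kcal/mol at ωB97X-D/def2-SVP and 19.8 kcal/mol at ωB97M-V/def2-TZVP. Taking the shifts one at a time, set against B3LYP-D3(BJ)/def2-SVP, B3LYP-D3(BJ)/def2-TZVP//B3LYP-D3(BJ)/def2-SVP raises the barrier, counted from the separated molecules, by 2.9 kcal/mol, both in electronic energy in the gas phase. Next, set against B3LYP-D3(BJ)/def2-SVP, M06-2X/6-311+G(d,p)//B3LYP-D3(BJ)/def2-SVP raises the barrier, counted from the separated molecules, by 4.4 kcal/mol, both in electronic energy in the gas phase. The third of them: set against B3LYP-D3(BJ)/def2-SVP, ωB97X-D/def2-SVP//B3LYP-D3(BJ)/def2-SVP raises the barrier, counted from the separated molecules, by 2.1 kcal/mol, both in electronic energy in the gas phase.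

Where does the step lead?

The step has a reaction energy of -9.7 kcal/mol in electronic energy between the minima at the two ends of the path at ωB97M-V/def2-TZVP//B3LYP-D3(BJ)/def2-SVP in the gas phase. The path shows a reaction energy of -13.0 kcal/mol in electronic energy between the minima at the two ends of the path at B3LYP-D3(BJ)/def2-SVP in the gas phase.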